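Which bonds change in `C1[C@@H]2N1[CH2:3][C@@H:7]2[OH:2]>>C1[C@@H]([CH:7]=[O:2])N1[CH3:3]`, and what margin do I keep on the barrier of a step like this one?

Let us start with the drawing. C7 carries a hydroxyl group, O2 with H2 on it, and one hydrogen of its own. One neighbour of C7 is C3, a methylene group bonded to a nitrogen that bears no hydrogen. The other neighbour is a ring-fusion carbon, which also bears one hydrogen and is bonded to that same nitrogen. The nitrogen and the ring-fusion carbon are shared by two rings: a three-membered ring closed by a further methylene group, and a four-membered ring that runs through C3 and C7.

A carbon-hydrogen bond forms, a carbon-carbon bond breaks, a hydrogen-oxygen bond breaks and a carbon-oxygen single bond becomes a double bond: this pattern the step shares with the other members of its class, steps that start from one molecule, all from two public data sets, all recomputed at one level. For the class it counts which bonds change and which of them share an atom, nothing else in the molecule; no member has more than 10 non-hydrogen atoms.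

Now take these changes on the atoms of this molecule. The O2-H2 bond breaks, and the hydroxyl hydrogen H2 ends up on C3, where the C3-H2 bond forms. The C7-C3 bond breaks as well, and this opens the four-membered ring. The O2-C7 bond rises to a double bond. At the saddle point, the reacting atoms H2, O2, C7 and C3 form a ring of four atoms. The product has two new groups: C3 is now a methyl group on the nitrogen, bearing three hydrogens, and C7 is now an aldehyde carbon on the former ring-fusion carbon, bearing its one hydrogen and doubly bonded to O2.

The two barriers told here count from the minimum at the reactant end of the path; in this class one molecule passes through the saddle point; all at B3LYP-D3(BJ)/def2-SVP in the gas phase, the geometries and harmonic frequencies too. To the electronic barrier is added the change in zero-point energy, the energy that a molecule's vibrations keep even at absolute zero. In electronic energy the barrier is 76.7 kcal/mol, with zero-point energy 72.2 kcal/mol: this step's correction comes to -4.5 kcal/mol. Among 191 steps of this class the correction runs from -5.7 kcal/mol to -3.9 kcal/mol in four cases of five, with -4.9 kcal/mol as its median; the step told here lies inside that range. On a further step of the class take 4.9 kcal/mol off the electronic barrier and keep a margin of 1.0 kcal/mol: that held in at least four of five counted steps. Here: 71.8 kcal/mol with the median correction, 72.2 kcal/mol by the calculation: 0.4 kcal/mol apart, inside the margin.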